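We begin with what stays put on both sides of the step: every bond, every ring and every substituent, with the start and the end drawn alike. On the board we put `C[c:3]1nn[c:11]([Cl:2])[c:6](-[c:9]2[n:1]cc(Cl)c[c:4]2[Cl:10])[c:7]1-[c:8]1cnc(Cl)c[cH:5]1`, compound P, and `COc1c[c:12]([Cl:18])[c:21](-[c:14]2[n:13]c[nH:20][c:19]2-[c:22]2c(Cl)cc(OC)c[cH:17]2)[c:15]([Cl:16])c1`, compound Q.

The step, each time, is a turn about the bond between two aromatic rings, through the flat form. Our axis is C6-C9 in compound P, joining a pyridazine to a pyridine, and C14-C21 in compound Q, joining an imidazole to a benzene ring. A neural network potential named OrbMol v2 gave energies and geometries. Before we read any energy, we go round the atoms flanking each axis and write down what each one carries.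

Around C6-C9 of compound P, C11 bears a chlorine, C7 bears an aryl ring, C4 bears a chlorine and N1 is bare. Around C14-C21 of compound Q, C19 bears an aryl ring, N13 is bare, C15 bears a chlorine and C12 bears a chlorine. Side by side, the two drawings seat the same cast around the axis, and they seat it differently: in compound P the bare nitrogen and the aryl ring sit on opposite rings of the axis, while in compound Q they share the imidazole. The aryl groups differ as well. On C7 we have a pyridine with its chlorine across the ring from C8, and on C19 we have a benzene ring with a chlorine on an atom bonded to C22.

We take compound P through the turn first. Which atoms meet across the axis when the rings come into one plane? At the saddle point C11 of compound P faces N1 and C7 faces C4. The angle between the two ring planes of compound P reads 6° in the transition structure, against about 85° before the turn and about 80° after the turn, and the dihedral angle C11-C6-C9-C4 of compound P is 178° at the transition state. How near do the flanking groups come on each edge? On the edge where C11 of compound P faces N1, the closest contact at the saddle point is Cl2···N1 at 2.74 Å, and on the edge where C7 of compound P faces C4, the closest contact at the transition state is C8···Cl10 at 2.92 Å. What happens to the angles at the axis? The angle C11-C6-C9 of compound P is 122° before the turn, 119° at the saddle and 122° after the turn. Does the aryl ring on C7 stay still during all this? A turn about C7-C8 of compound P comes with the motion. What does the passage cost?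

Barriers count from the first minimum, as gas-phase electronic energy. We write down a barrier of 31.5 kcal/mol for compound P. Each barrier comes from one starting conformer only. End minus start of compound P comes to 0.2 kcal/mol, and the two count as level. The potential was trained to match ωB97M-V in def2-TZVPD.

Now compound Q goes through the same motion, and we ask the same questions in the same order. Which pairs meet across the axis? In the flat form of compound Q C19 lines up with C12, and N13 with C15. The angle between the two ring planes of compound Q reads 1° in the transition structure, against about 70° before the turn and about 65° after the turn, and at the transition state the torsion angle C19-C14-C21-C15 of compound Q comes to 179°. How near do the groups come on each edge? At the transition state, where C19 of compound Q meets C12, C22···Cl18 is down to 2.86 Å, and where N13 of compound Q passes C15, N13···Cl16 closes to 2.76 Å in the transition state. What does the axis bond itself do? Before the turn C14-C21 of compound Q is 1.47 Å, at the transition state 1.50 Å, after the turn 1.47 Å. And the aryl ring on C19? C22-C19 of compound Q turns as well on the way. Beside the first entry we set a climb of 19.1 kcal/mol to the saddle point for compound Q, and 17.5 kcal/mol for the reverse step of compound Q goes under it. The step of compound Q ends 1.6 kcal/mol above its start.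

Compound Q passes over a barrier 12.4 kcal/mol lower than that of compound P. We leave that gap on the board between the two drawings, with the pyridazine and pyridine on one side and the imidazole and benzene ring on the other. These are different molecules, so a gap in barrier need not come from the axis alone. We end by marking how far our sketch reaches. One transition state was located in each molecule, and others may exist.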